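Which bonds have to be made and broken in `C[CH:9](C)[CH2:5][O:6][C:1](C(F)(F)F)=[O:4]>>C[C:9](C)=[CH2:5].FC(F)(F)[C:1](=[O:6])[OH:4]`, and what is each molecule on the two sides?

H9-O4 has to be made, and H9-C9 and C5-O6 have to be broken. As drawn, from left to right, this step is an ester pyrolysis (syn elimination of an acid from a carboxylic or carbonic ester).

Let us take the molecules one at a time. On the left stands a single molecule, `C[CH:9](C)[CH2:5][O:6][C:1](=[O:4])C(F)(F)F`, isobutyl trifluoroacetate. Its alkyl part runs from O6 to the methylene carbon C5 and on to C9, which bears two methyl groups and H9. Its acyl part is centred on C1, which carries the trifluoromethyl group, the carbonyl oxygen O4 and the ester oxygen O6. On the right stand two molecules. One is the alkene `[CH2:5]=[C:9](C)C`, isobutene, with both methyl groups on C9. C9-C5 rises to a double bond. The other is trifluoroacetic acid, `[O:6]=[C:1]([OH:4])C(F)(F)F`. H9 passes from C9 to O4, where the new bond forms. O6 leaves C5 and stays on C1. O6-C1 rises to a double bond, and C1-O4 drops to a single bond: the carbonyl oxygen of the ester is the hydroxyl oxygen of the acid.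

Only the level of the energy changes: the geometries are those of B3LYP-D3(BJ)/def2-SVP; reaction energies are differences between the separate, relaxed molecules of the two sides; the comparison is of electronic energies in the gas phase. For this step the calculation gives a reaction energy of 19.6 kcal/mol at B3LYP-D3(BJ)/def2-SVP and of 14.4 kcal/mol at B3LYP-D3(BJ)/def2-TZVP; that is a shift of -5.2 kcal/mol. In this class, with 220 steps counted, the same change of level shifts the reaction energy by -5.3 kcal/mol in the median, by -6.3 kcal/mol to -4.7 kcal/mol in eight of ten; among those counted, this step lies inside that span. With a further step of this class in hand, take 5.3 kcal/mol off its reaction energy at B3LYP-D3(BJ)/def2-SVP to estimate the one at B3LYP-D3(BJ)/def2-TZVP, give or take 1.0 kcal/mol, that span's farthest reach from its median; it is the shift's spread that the margin measures: how near either level comes to the true value is another matter. This step by the rule: 19.6 kcal/mol less 5.3 kcal/mol comes to 14.3 kcal/mol; the value computed at B3LYP-D3(BJ)/def2-TZVP is 14.4 kcal/mol, 0.1 kcal/mol away, inside the margin.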